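`[Pd+:3]([c:5]1c2c(cccc2)sc1-c1[nH]c(nn1)SCC(=O)c1ccccc1)(<-[OH:6][B-:2]1([c:4]2ccc(F)cc2)OCCO1)<-[P:1](c1ccccc1)(C)C`

A: On both sides of the step, Pd3 holds C5 of the benzothiophene, P1 and O6, and the triazole with its sulfur chain and phenyl ketone stays untouched.

B: Show me the step.

A: `[Pd+:3]([c:5]1c2c(cccc2)sc1-c1[nH]c(nn1)SCC(=O)c1ccccc1)(<-[OH:6][B-:2]1([c:4]2ccc(F)cc2)OCCO1)<-[P:1](c1ccccc1)(C)C>>[Pd:3]([c:4]1ccc(F)cc1)([c:5]1c2ccccc2sc1-c1[nH]c(SCC(c2ccccc2)=O)nn1)(<-[P:1](C)(C)c1ccccc1)<-[OH:6][B:2]1OCCO1`

B: What moves?

A: The step is an aryl transfer from boron to palladium (a transmetalation). C4 leaves B2 for Pd3.

B: What sits on each centre at the start?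

A: Pd3 carries a positive charge and holds the three groups already named. B2 carries a negative charge, the fluorophenyl ring, O6 and both oxygens of the ethylene glycol ring. P1 belongs to dimethylphenylphosphine. C4 already touches Pd3 at the start, though the drawing shows no bond between the two.

B: OrbMol v2 (a neural network potential) produced both energies and geometries. What was the forecast?

A: Working from the drawing alone, the forecaster took the start for a zwitterion already organised for transfer, with cationic Pd3 facing negative B2. It reasoned that most of the approach was done, leaving the aryl group to slide from boron onto palladium within a ring of Pd3, O6, B2 and C4. The electron-poor metal pulled strongly on the ipso carbon, and the glycol ester boron left readily as it returned to neutral form, which pointed to a modest barrier. The forecaster placed the phosphine opposite the incoming aryl group, where it weakened the new bond without stopping the transfer. Collapse of the charge separation in the gas phase and a real metal-aryl bond drove the step downhill, while the neighbouring aryl groups and the poor oxygen donor held the gain to a moderate one. At the transition state it pictured the new bond almost formed and the old one clearly stretched.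

B: The potential imitates ωB97M-V with def2-TZVPD. Take the energies first.

A: Energies are gas-phase electronic energy, measured from the starting minimum. The path climbs to a saddle point 10.7 kcal/mol above the start. A single initial conformer stands behind the barrier. For the barrier the forecast stood at 10.0 kcal/mol, 0.7 kcal/mol too low. The second minimum sits 2.0 kcal/mol below the first. That minimum faces a barrier of 12.7 kcal/mol for the way back. For the end minus the start the forecast was -13.0 kcal/mol, 11.0 kcal/mol too low.

B: What do the two reacting bonds do?

A: Pd3-C4 moves from 2.32 Å through 2.14 Å at the top of the barrier to 2.04 Å. On the forming bond at the saddle point the forecaster offered 2.20 Å, which is 0.06 Å too long. In the starting form C4-B2 is 1.64 Å, at the top of the barrier 2.00 Å. On the breaking bond at the transition state the forecaster said 1.90 Å, which is 0.10 Å too short.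

B: What does the rest of the frame do?

A: At the top of the barrier C4 stands opposite P1, and O6 opposite C5. At the top of the barrier Pd3-P1 comes to 2.29 Å; it is 2.23 Å in the starting form and 2.35 Å in the final form. At the top of the barrier Pd3-C5 measures 1.97 Å; it is 1.98 Å in the starting form and 1.97 Å in the final form. The angle Pd3-C4-B2 is 86° in the starting form and 76° at the top of the barrier. The sum of the three oxygen-boron-oxygen angles at B2 goes from 325° in the starting form to 342° at the top of the barrier and to 360° in the final form. No further arrangement of the groups round palladium was computed.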